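Student: What does it take for the open molecule on the left to become the ring on the right in `CC[C-:9]([CH:2]=[CH2:7])[N+:1]#[C:5]C>>CC[C:9]1=[CH:2][CH2:7][C:5](C)=[N:1]1`?

Tutor: Which single new bond turns this open chain into a ring, and how high is the pass that leads to it? Let us begin with the drawing. As drawn, from left to right, this step is a 1,5-electrocyclisation of a C-vinyl nitrile ylide. On the left, C9 carries the formal negative charge and holds an ethyl group, the vinyl group made of C2 and C7, and N1. N1 carries the formal positive charge and is triple-bonded to C5, which bears a methyl group. The product on the right is a five-membered ring with one nitrogen. Its atoms run C9, C2, C7, C5, N1, and the ethyl and methyl groups stay on C9 and C5.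

So one new bond has to form, C5-C7, and no bond breaks. Along the chain, the drawing has C2-C7 drop to a single bond and N1-C5 drop to a double bond while C9-C2 rises to a double bond. Three questions are open. How long is the new bond at the saddle point? How far has it come? And do the bonds along the chain shift with it?

The optimised structure has a C5-C7 distance of 2.45 Å at the transition state, set against a C5-C7 distance of 1.51 Å at the product end of the path. The charges are IAO charges and the bond orders are of Wiberg's kind, in the IAO basis, at B3LYP-D3(BJ)/def2-SVP. C5-C7 has made 25% of its change in bond order at the transition state, with a bond order of 0.32 for C5-C7. The saddle point is early. For the chain, the same structure holds a bond order of 1.58 for C2-C7 at the transition state and a bond order of 1.33 for C9-C2, next to a bond order of 1.36 for C9-N1. The path runs in one stage.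

What about the two atoms being joined: does either change its charge on the way? The calculation begins with C5 with a charge of -0.04 e at the reactant end of the path and C7 with a charge of -0.31 e. At the saddle point they stand as C5 with a charge of 0.05 e at the transition state and C7 with a charge of -0.33 e.

Now the energy. Unless something else is named, an energy here is a free energy (harmonic, 1 atm) at ωB97M-V/def2-TZVP on geometries from B3LYP-D3(BJ)/def2-SVP in the gas phase, and a barrier is counted from the minimum at the reactant end of the path. How high is the pass? The climb comes out as a barrier of 9.8 kcal/mol in free energy (harmonic, 1 atm) above the minimum at the reactant end of the path at ωB97M-V/def2-TZVP//B3LYP-D3(BJ)/def2-SVP in the gas phase. And where does the step end? The ring `CCC1=CCC(C)=N1` closes the path with a reaction energy of -49.3 kcal/mol in free energy (harmonic, 1 atm) between the minima at the two ends of the path at ωB97M-V/def2-TZVP//B3LYP-D3(BJ)/def2-SVP in the gas phase.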